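The question is how high the barrier of `CC(C)(C)[C@@:2]1(C(F)(F)F)[CH2:7][C:4](=O)[O:3]1>>CC(C)(C)[C:2](C(F)(F)F)=[CH2:7].O=[C:4]=[O:3]` comes out at each level of theory on one set of geometries, and what reaction energy stands beside it.

Two bonds have to break, C7-C4 and C2-O3, and C7-C2 rises to a double bond, as does O3-C4. As drawn, from left to right, this step is a loss of carbon dioxide from a beta-lactone ([2+2] cycloreversion to an alkene). In `CC(C)(C)[C@@:2]1(C(F)(F)F)[CH2:7][C:4](=O)[O:3]1` the four-membered ring holds C2, O3, C4 and C7, and C2 also bears the tert-butyl group and the trifluoromethyl group. Both groups stay on C2 in `[CH2:7]=[C:2](C(C)(C)C)C(F)(F)F`, where C7 is the methylene end, and C4 leaves with O3 as `O=C=O`.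

The saddle point and the minima on both sides were optimised at B3LYP-D3(BJ)/def2-SVP, and every other level is a single point on those geometries. How high is the saddle point at the geometry's own level? For the energies, what follows is electronic energy at B3LYP-D3(BJ)/def2-SVP in the gas phase wherever nothing else is named, with each barrier counted from the reactant at its lowest located minimum. The calculation gives a barrier of 39.0 kcal/mol in electronic energy above the reactant at its lowest located minimum at B3LYP-D3(BJ)/def2-SVP in the gas phase. Beside it stands a reaction energy in electronic energy between the separate, relaxed molecules of the two sides at B3LYP-D3(BJ)/def2-SVP in the gas phase that comes to -8.5 kcal/mol.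

What do the other levels give, and how large is each shift of the barrier? Two of them pair one functional with two different basis sets. The pair opens with a barrier of 45.0 kcal/mol in electronic energy above the reactant at its lowest located minimum at M06-2X/6-311+G(d,p)//B3LYP-D3(BJ)/def2-SVP in the gas phase. For the two sides of the step, this single point yields a reaction energy in electronic energy between the separate, relaxed molecules of the two sides at M06-2X/6-311+G(d,p)//B3LYP-D3(BJ)/def2-SVP in the gas phase that comes to -9.2 kcal/mol. Going from B3LYP-D3(BJ)/def2-SVP to M06-2X/6-311+G(d,p)//B3LYP-D3(BJ)/def2-SVP, in electronic energy in the gas phase, raises the barrier, counted from the reactant at its lowest located minimum, by 6.0 kcal/mol. The second basis set brings a barrier of 45.3 kcal/mol in electronic energy above the reactant at its lowest located minimum at M06-2X/def2-TZVP//B3LYP-D3(BJ)/def2-SVP in the gas phase. The two sides then stand at a reaction energy in electronic energy between the separate, relaxed molecules of the two sides at M06-2X/def2-TZVP//B3LYP-D3(BJ)/def2-SVP in the gas phase that comes to -10.0 kcal/mol. Going from B3LYP-D3(BJ)/def2-SVP to M06-2X/def2-TZVP//B3LYP-D3(BJ)/def2-SVP, in electronic energy in the gas phase, raises the barrier, counted from the reactant at its lowest located minimum, by 6.2 kcal/mol.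

Two further levels keep the basis set of the geometry and change the functional. One of them gives a barrier of 44.1 kcal/mol in electronic energy above the reactant at its lowest located minimum at PBE0-D3(BJ)/def2-SVP//B3LYP-D3(BJ)/def2-SVP in the gas phase. Its counterpart for the whole step is a reaction energy in electronic energy between the separate, relaxed molecules of the two sides at PBE0-D3(BJ)/def2-SVP//B3LYP-D3(BJ)/def2-SVP in the gas phase that comes to -1.5 kcal/mol. Going from B3LYP-D3(BJ)/def2-SVP to PBE0-D3(BJ)/def2-SVP//B3LYP-D3(BJ)/def2-SVP, in electronic energy in the gas phase, raises the barrier, counted from the reactant at its lowest located minimum, by 5.1 kcal/mol. The other has a barrier of 46.6 kcal/mol in electronic energy above the reactant at its lowest located minimum at ωB97X-D/def2-SVP//B3LYP-D3(BJ)/def2-SVP in the gas phase. For the whole step it has a reaction energy in electronic energy between the separate, relaxed molecules of the two sides at ωB97X-D/def2-SVP//B3LYP-D3(BJ)/def2-SVP in the gas phase that comes to -4.4 kcal/mol. Going from B3LYP-D3(BJ)/def2-SVP to ωB97X-D/def2-SVP//B3LYP-D3(BJ)/def2-SVP, in electronic energy in the gas phase, raises the barrier, counted from the reactant at its lowest located minimum, by 7.5 kcal/mol.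

One level remains. The saddle point stands there with a barrier of 44.5 kcal/mol in electronic energy above the reactant at its lowest located minimum at ωB97M-V/def2-TZVP//B3LYP-D3(BJ)/def2-SVP in the gas phase. The two sides of the step are separated by a reaction energy in electronic energy between the separate, relaxed molecules of the two sides at ωB97M-V/def2-TZVP//B3LYP-D3(BJ)/def2-SVP in the gas phase that comes to -8.2 kcal/mol. Going from B3LYP-D3(BJ)/def2-SVP to ωB97M-V/def2-TZVP//B3LYP-D3(BJ)/def2-SVP, in electronic energy in the gas phase, raises the barrier, counted from the reactant at its lowest located minimum, by 5.5 kcal/mol.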